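`CO[CH2:4][C@@H:3](C)[O:6][CH:8]=[O:1]>>CO/[CH:4]=[CH:3]/C.[O:6]=[CH:8][OH:1]`

`C[C@H:3]([CH2:4]C#N)[O:6][CH:8]=[O:1]>>C/[CH:3]=[CH:4]/C#N.[O:6]=[CH:8][OH:1]`

The pair shown is made of two reactions of a single class: from left to right as drawn, an ester pyrolysis (syn elimination of an acid from a carboxylic or carbonic ester) each time.

The single change between the two structures lies in the group on C3: methoxymethyl in the methoxymethyl member, cyanomethyl in the cyanomethyl member. C4 belongs to that group, and the two members differ in what C4 carries, a methoxy group or a cyano group. That methoxy or cyano group stands on C4 on both sides of its reaction, and C4, the neighbour of C3, is itself an atom whose bonds change. The left-hand side of each reaction is one molecule, an ester of formic acid with O6 bonded to C3. The right-hand side is two molecules: an alkene containing C3 and C4, and formic acid containing O6, C8, O1 and H4. In both members H4-O1 forms, H4-C4 breaks and C3-O6 breaks; C4-C3 rises to a double bond, O6-C8 rises to a double bond, and C8-O1 drops to a single bond.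

The structures of reactants and products were optimised once, at B3LYP-D3(BJ)/def2-SVP, and their harmonic frequencies come from that level too; reaction energies are ranked with their signs, the more negative being the lower, and not ranked at 1.0 kcal/mol or less apart; for both members the reaction energy is taken between the separate, relaxed molecules of the two sides, right-hand side less left-hand side; the level B3LYP-D3(BJ)/def2-SVP and the gas phase are common to the four reaction energies; each free energy is that of ideal gases at 1 atm and 298.15 K; two product molecules have more free motion than the one reactant had, and only the free energy counts that gain of entropy.

Taken in electronic energy, the reaction energy is 16.7 kcal/mol in the methoxymethyl member's case and 18.0 kcal/mol in the cyanomethyl member's, so that the methoxymethyl member lies 1.3 kcal/mol lower.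

In free energy the reaction energy of the methoxymethyl member is 1.8 kcal/mol and that of the cyanomethyl member 3.1 kcal/mol: the methoxymethyl member is lower in reaction energy by 1.3 kcal/mol.

The cyanomethyl member's reaction energy less the methoxymethyl member's equals the energy of an exchange on paper, in which the cyanomethyl member's reaction runs forwards and the methoxymethyl member's backwards.

From electronic energy to free energy, -14.9 kcal/mol is the shift of the methoxymethyl member's reaction energy and -14.9 kcal/mol that of the cyanomethyl member's: the difference stays at +1.3 kcal/mol, the same to the tenth.

The count for this class covers 156 pairs built from 168 reactions: a reaction energy shifts by 14.8 kcal/mol in the median, a difference by 0.5 kcal/mol (sizes only); eight in ten differences change by 1.0 kcal/mol at most; a lower member can be named in electronic energy in 87 pairs: in free energy the same member is lower in 72, the other in none, and the call is too close in 15; this pair is part of that count.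

On a further pair from this class, carry the difference in electronic energy over unchanged; eight times out of ten the difference in free energy lies within 1.0 kcal/mol of that; the ranking is kept in 72 of 87 ranked pairs; for a single reaction energy the median shift is 14.8 kcal/mol, two times the difference's 0.5 kcal/mol or more; the counts compare one setting with the other and give no verdict on the harmonic treatment.

In this pair the difference is the same to the tenth at both settings, within the rule's 1.0 kcal/mol; the ranking is the same both times: the methoxymethyl member lies lower in electronic energy and in free energy.

How often such an estimate holds was counted on some computed cases of the class; for further cases it may hold less often.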